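I start with the drawing: `O=c1o[cH:8][cH:4][cH:6][cH:7]1.COC[C:9](C(=O)OC)=[CH2:3]>>COC[C@:9]1(C(=O)OC)[C@@H:7]2C(=O)O[C@@H:8]([CH:4]=[CH:6]2)[CH2:3]1`.

The pyrone ring has six atoms. C7 sits next to the ring carbonyl carbon. C8 is bonded to the ring oxygen. C4 and C6 stand between them, so C8, C4, C6 and C7 make a chain of four carbons. On the other partner, C9 carries the ester group and the methoxymethyl group. C3 is a methylene end with neither group on it.

As drawn, from left to right, this step is a Diels-Alder reaction of a 2-pyrone with an alkene.

Two bonds form, C7-C9 and C8-C3. C9-C3 drops to a single bond. C6-C4 rises to a double bond. C7-C6 and C4-C8 drop to single bonds. That is the bookkeeping, and I can do it from the structures alone.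

Now the open questions. How high is the saddle point on the way to the product? How does that height change with the kind of energy I quote? Where does the step end up?

I need a convention before any number. Energies are given in electronic energy at ωB97M-V/def2-TZVP//B3LYP-D3(BJ)/def2-SVP in the gas phase, unless something else is named, and a barrier is counted from the separated molecules.

I begin with the bare number. The saddle point stands at a barrier in electronic energy above the separated molecules at ωB97M-V/def2-TZVP//B3LYP-D3(BJ)/def2-SVP in the gas phase that comes to 16.5 kcal/mol.

Next I bring in the vibrations, one term at a time. Adding the zero-point term, the step shows a barrier in electronic energy with zero-point energy above the separated molecules at ωB97M-V/def2-TZVP//B3LYP-D3(BJ)/def2-SVP in the gas phase that comes to 18.0 kcal/mol. On the geometry's own level, going from electronic energy to electronic energy with zero-point energy at B3LYP-D3(BJ)/def2-SVP in the gas phase raises the barrier, counted from the separated molecules, by 1.6 kcal/mol.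

Thermal terms are my next stop. The saddle point now carries a barrier in enthalpy above the separated molecules at ωB97M-V/def2-TZVP//B3LYP-D3(BJ)/def2-SVP in the gas phase that comes to 17.3 kcal/mol.

The next quantity is the one that enters a rate constant: the reversible work of carrying the reactants to the saddle point at fixed temperature and pressure. For this step I write down a barrier in free energy (harmonic, 1 atm) above the separated molecules at ωB97M-V/def2-TZVP//B3LYP-D3(BJ)/def2-SVP in the gas phase that comes to 32.5 kcal/mol. Seen as a shift, going from electronic energy to free energy (harmonic, 1 atm) at B3LYP-D3(BJ)/def2-SVP in the gas phase raises the barrier, counted from the separated molecules, by 16.0 kcal/mol.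

What happens when I change the treatment of the low modes? The same saddle point shows a barrier in free energy (low modes after Grimme, 1 atm) above the separated molecules at ωB97M-V/def2-TZVP//B3LYP-D3(BJ)/def2-SVP in the gas phase that comes to 32.7 kcal/mol.

And the standard state? Back with the plain vibrations, I note a barrier in free energy (harmonic, 1 M) above the separated molecules at ωB97M-V/def2-TZVP//B3LYP-D3(BJ)/def2-SVP in the gas phase that comes to 30.6 kcal/mol. With both changes in place, I arrive at a barrier in free energy (low modes after Grimme, 1 M) above the separated molecules at ωB97M-V/def2-TZVP//B3LYP-D3(BJ)/def2-SVP in the gas phase that comes to 30.8 kcal/mol.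

Every one of these numbers belongs to one and the same saddle point. I move on to the end of the path.

The step has a reaction energy of -15.0 kcal/mol in electronic energy between the minima at the two ends of the path at B3LYP-D3(BJ)/def2-SVP in the gas phase.

It also has a reaction energy of -22.1 kcal/mol in electronic energy between the minima at the two ends of the path at ωB97M-V/def2-TZVP//B3LYP-D3(BJ)/def2-SVP in the gas phase.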